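One bond has to be made and one has to be broken in `C/[N:1]=[C:8](\C)[O:3][c:4]1ccccc1F>>C[N:1]([C:8](C)=[O:3])[c:4]1ccccc1F`. The step drawn here, read from left to right, is a Chapman rearrangement. C4-N1 forms. C4-O3 breaks. The reactant is an aryl imidate. Its carbon C8 bears a methyl group, a double bond to N1 and a single bond to O3. N1 carries a methyl group besides its double bond to C8, and O3 has two neighbours, C8 and C4. C4 is a member of a six-membered benzene ring. One ring carbon next to C4 bears a fluorine atom; the other ring carbon next to C4 and the remaining three ring carbons each bear a hydrogen atom. Within the ring, C4 is the reacting atom, and its one substituent is O3 in the reactant and N1 in the product. The carbon-fluorine bond and the ring bonds stand outside the list of bonds that change. Reactant and product are isomers: the same atoms are present on both sides, and the two methyl groups stay on N1 and C8. In the reactant the four reacting atoms form an open chain in the sequence N1, C8, O3, C4, and the new bond C4-N1 joins the two ends of that chain. Two further bonds change their order. O3-C8 rises to a double bond, and C8-N1 drops to a single bond. The product is a tertiary amide with a fluorophenyl group on nitrogen: O3 is now the carbonyl oxygen on C8, and N1 bears three carbons, namely C4, C8 and its methyl carbon. In this class one molecule passes through the saddle point; level, geometries and harmonic frequencies: B3LYP-D3(BJ)/def2-SVP; an ideal gas, 298.15 K, 1 atm; barriers count from the reactant at its lowest located minimum. From electronic to Gibbs free energy a barrier adds three changes: zero-point energy, thermal enthalpy, and entropy times minus the temperature. The barrier goes from 40.7 kcal/mol in electronic energy to 39.7 kcal/mol in free energy: by -1.0 kcal/mol. 127 reactions of the class are counted: their median correction is -1.0 kcal/mol, and four of five run from -1.7 kcal/mol to -0.5 kcal/mol; here it lies inside that range. For a further reaction of the class: its electronic barrier less 1.0 kcal/mol, margin 0.7 kcal/mol: enough in at least four of five counted reactions. Here: 39.7 kcal/mol with the median correction, 39.7 kcal/mol by the calculation: 0.0 kcal/mol apart, inside the margin.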